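How high is the barrier of `[O-]c1ccc(-c2cn3c(n2)[S@+:8]([O-:5])CC3)cc1.[Br:9][CH2:1]C=C>>C=C[CH2:1][O:5][S@+:8]1CCn2cc(-c3ccc([O-])cc3)nc21.[Br-:9]`, now that I keep meeting several numbers for the same saddle point?

Begin with the bonds. O5-C1 forms and C1-Br9 breaks. In the substrate `[O-]c1ccc(-c2cn3c(n2)[S@+:8]([O-:5])CC3)cc1`, O5 carries a formal negative charge and is bonded to S8, which carries a formal positive charge; the oxygen on the benzene ring carries a formal negative charge too. In the allyl bromide `[CH2:1]([Br:9])C=C`, C1 is the methylene carbon, bonded to Br9 and to the vinyl group. In the products, O5 is bonded to both S8 and C1, and Br9 stands alone as the anion `[Br-]`.

As drawn, the step is an SN2 attack on an alkyl halide by an anion.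

That leaves three questions open. How high does the saddle point stand above the reactants? What happens to that height when the kind of energy changes? And what happens when the count begins from a different zero?

For the first answer we need a setting: values are gas-phase electronic energy, measured from the separate molecules, where nothing else is named. A neural network potential named OrbMol v2 supplied the energies and geometries. Here the step carries a barrier of 20.2 kcal/mol, in electronic energy, above the separated molecules. A single initial conformer stands behind the barrier.

Now the kind of energy: from bare electronic energy we go to free energy, which needs a word on soft vibrations. The treatment of low modes after Grimme gives each vibration an entropy between that of a harmonic oscillator and that of a free rotor, closer to the rotor the softer the vibration, while zero-point energy and enthalpy stay harmonic. With that treatment in place, the barrier measured from the separate molecules goes up by 14.0 kcal/mol when free energy (Grimme's treatment of low modes, 1 atm and 298 K) replaces electronic energy. That leaves the step with a barrier of 34.2 kcal/mol, in free energy, above the separate molecules.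

Last comes the zero. With two partners, from where is the barrier counted? Back in electronic energy, the same saddle point has a barrier of 31.0 kcal/mol, in electronic energy, above the partners' complex. The electronic barrier is 10.8 kcal/mol higher from the two partners' complex than from the separated molecules. And in free energy this step carries a barrier of 32.0 kcal/mol, in free energy, above the partners' complex. The potential aims to copy ωB97M-V/def2-TZVPD.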